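`C=CC[N+:4](=[CH2:2])[O-:8].C=CC[CH:7]=[CH2:1]`

Five atoms form the ring in which the bonds change: C2, N4 and O8 of `C=CC[N+:4](=[CH2:2])[O-:8]`, and C1 and C7 of `C=CC[CH:7]=[CH2:1]`. In the first molecule, C2 is doubly bonded to N4, which bears the positive formal charge, and O8 bears the negative one. In the second, C1 and C7 are the two ends of a double bond, and C7 carries an allyl group. The remaining double bond of that molecule and the allyl group on N4 stand outside the ring of reacting atoms.

Two orientations are open. In one, C2-C7 and O8-C1 form, giving `C=CC[C@@H:7]1[CH2:1][O:8][N:4](CC=C)[CH2:2]1`. Read around the new ring, the atoms run N4, C2, C7, C1, O8, and the allyl-bearing carbon stands between two methylene carbons. In the other, C2-C1 and O8-C7 form, giving `C=CC[C@H:7]1[CH2:1][CH2:2][N:4](CC=C)[O:8]1`. Here the ring runs N4, C2, C1, C7, O8, and the allyl-bearing carbon is bonded to oxygen. In both orientations C2-N4 drops to a single bond, and so does the carbon-carbon double bond between C1 and C7. Each orientation has an endo and an exo transition state. That makes four paths: endo and exo substituted carbon at carbon, endo and exo substituted carbon at oxygen. By bond order is meant the Wiberg bond order in the IAO basis, at B3LYP-D3(BJ)/def2-SVP. Do the two new bonds keep pace in each path? How high is each barrier, and what goes with it?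

For the endo structure of the carbon orientation, the optimised geometry has C2-C7 at 2.17 Å and O8-C1 at 2.10 Å at the transition state of the endo substituted carbon at carbon path, with a synchronicity of 0.96 at the transition state of the endo substituted carbon at carbon path. At the transition state of the endo substituted carbon at carbon path, C2-C7 and O8-C1 are about equally far along, and the two forming bonds have made 40% of their change in bond order on average at the transition state of the endo substituted carbon at carbon path. Its exo counterpart has C2-C7 at 2.16 Å and O8-C1 at 2.14 Å at the transition state of the exo substituted carbon at carbon path, with a synchronicity of 0.94 at the transition state of the exo substituted carbon at carbon path. For that structure, the two forming bonds have made 38% of their change in bond order on average at the transition state of the exo substituted carbon at carbon path.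

The oxygen orientation has the other pair of new bonds. Its endo structure shows C2-C1 at 2.18 Å and O8-C7 at 2.17 Å at the transition state of the endo substituted carbon at oxygen path, with a synchronicity of 0.92 at the transition state of the endo substituted carbon at oxygen path. In this geometry, the two forming bonds have made 37% of their change in bond order on average at the transition state of the endo substituted carbon at oxygen path. Its exo structure shows C2-C1 at 2.18 Å and O8-C7 at 2.18 Å at the transition state of the exo substituted carbon at oxygen path, with a synchronicity of 0.91 at the transition state of the exo substituted carbon at oxygen path. Here, the two forming bonds have made 36% of their change in bond order on average at the transition state of the exo substituted carbon at oxygen path. As for the position of the saddle points, the transition state is early in all four paths.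

Now the energies. What follows is electronic energy at ωB97M-V/def2-TZVP on geometries from B3LYP-D3(BJ)/def2-SVP in the gas phase wherever nothing else is named, with each barrier counted from the separated molecules. The calculation gives a barrier of 14.0 kcal/mol in electronic energy above the separated molecules at ωB97M-V/def2-TZVP//B3LYP-D3(BJ)/def2-SVP in the gas phase on the endo substituted carbon at carbon path. Next comes a barrier of 13.1 kcal/mol in electronic energy above the separated molecules at ωB97M-V/def2-TZVP//B3LYP-D3(BJ)/def2-SVP in the gas phase on the exo substituted carbon at carbon path. In the other orientation, the endo transition state shows a barrier of 12.6 kcal/mol in electronic energy above the separated molecules at ωB97M-V/def2-TZVP//B3LYP-D3(BJ)/def2-SVP in the gas phase on the endo substituted carbon at oxygen path. Its exo counterpart has a barrier of 10.7 kcal/mol in electronic energy above the separated molecules at ωB97M-V/def2-TZVP//B3LYP-D3(BJ)/def2-SVP in the gas phase on the exo substituted carbon at oxygen path.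

Between the two shapes at oxygen, the exo substituted carbon at oxygen path is favoured over the endo substituted carbon at oxygen path, of the paths computed. From the exo substituted carbon at oxygen path to the endo substituted carbon at oxygen path the barrier in electronic energy above the separated molecules at ωB97M-V/def2-TZVP//B3LYP-D3(BJ)/def2-SVP in the gas phase goes up by 1.9 kcal/mol, from 10.7 kcal/mol to 12.6 kcal/mol. Over all four paths, the lowest barrier in electronic energy above the separated molecules at ωB97M-V/def2-TZVP//B3LYP-D3(BJ)/def2-SVP in the gas phase in the series is 10.7 kcal/mol, on the exo substituted carbon at oxygen path. The series spans a range of 3.3 kcal/mol between the lowest and the highest value of the barrier in electronic energy above the separated molecules at ωB97M-V/def2-TZVP//B3LYP-D3(BJ)/def2-SVP in the gas phase in the series. Across the two orientations, the barrier in electronic energy above the separated molecules at ωB97M-V/def2-TZVP//B3LYP-D3(BJ)/def2-SVP in the gas phase on the exo substituted carbon at carbon path, 13.1 kcal/mol, is higher than that on the exo substituted carbon at oxygen path, 10.7 kcal/mol. For one further pair, the barrier in electronic energy above the separated molecules at ωB97M-V/def2-TZVP//B3LYP-D3(BJ)/def2-SVP in the gas phase on the exo substituted carbon at carbon path, 13.1 kcal/mol, and that on the endo substituted carbon at oxygen path, 12.6 kcal/mol, are about the same.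

Now the reaction energies. In rising order of the reaction energy in electronic energy between the separate, relaxed molecules of the two sides at ωB97M-V/def2-TZVP//B3LYP-D3(BJ)/def2-SVP in the gas phase: the exo substituted carbon at oxygen path, -37.8 kcal/mol, and the endo substituted carbon at oxygen path, -37.0 kcal/mol, about the same; the endo substituted carbon at carbon path, -34.6 kcal/mol, and the exo substituted carbon at carbon path, -34.6 kcal/mol, about the same. Does the reaction energy go along with the barrier here? Among the four paths, in every pair that differs in both, the lower barrier in electronic energy above the separated molecules at ωB97M-V/def2-TZVP//B3LYP-D3(BJ)/def2-SVP in the gas phase goes with the lower reaction energy between the separate, relaxed molecules of the two sides; in one further pair the barrier differs though the reaction energy does not.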